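In `[CH:6]#[N+:1][NH-:8].CC(C)(C)[CH:7]=[CH2:3]>>CC(C)(C)[C@H:7]1[CH:6]=[N:1][NH:8][CH2:3]1`, as drawn, one carbon substituent sits next to the reacting atoms: a tert-butyl group on C7 of the alkene. The step drawn here, read from left to right, is a 1,3-dipolar cycloaddition of a nitrile imine to an alkene.

The nitrile imine `[CH:6]#[N+:1][NH-:8]` is an open chain of three heavy atoms, C6, N1 and N8, with a formal positive charge on N1 and a formal negative charge on N8. C6 and N1 are joined by a triple bond, and N1 and N8 are joined by a single bond as drawn. C6 bears one hydrogen, N8 bears one hydrogen and N1 bears none, so each end of this chain carries hydrogen as its one substituent.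

The alkene `CC(C)(C)[CH:7]=[CH2:3]` holds its double bond between C7 and C3. C7 bears one hydrogen and the tert-butyl group, whose quaternary carbon is bonded directly to C7. C3 is a methylene end with two hydrogens.

Two bonds form in this step. C6-C7 forms between the carbon end of the nitrile imine and the substituted alkene carbon. N8-C3 forms between the nitrogen end and the methylene end. C7-C3 drops to a single bond. C6-N1 is drawn as a triple bond in the reactant and as a double bond in the product. At the saddle point the reacting atoms form a ring of five atoms.

The product `CC(C)(C)[C@H:7]1[CH:6]=[N:1][NH:8][CH2:3]1` is a neutral ring of five atoms with no formal charges, and it holds both nitrogens side by side. C7 is now a ring carbon with one configuration drawn, and it bears the tert-butyl group and one hydrogen.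

Both barriers are electronic energies in the gas phase, counted from the separated molecules, on geometries from B3LYP-D3(BJ)/def2-SVP. 6.0 kcal/mol at B3LYP-D3(BJ)/def2-SVP, 8.2 kcal/mol at B3LYP-D3(BJ)/def2-TZVP: this step's barrier moves by +2.2 kcal/mol between the two. Of its class 173 steps are computed alike: for them that move has a median of +2.6 kcal/mol, and eight of ten lie between +2.1 kcal/mol and +3.9 kcal/mol: this step lies inside that span. For a next step of this class computed alike: add the class's median to the barrier at B3LYP-D3(BJ)/def2-SVP and allow for 1.3 kcal/mol: in eight of ten or more of these steps the sum lay that near the barrier at B3LYP-D3(BJ)/def2-TZVP. This step's own sum, 8.6 kcal/mol, misses its barrier at B3LYP-D3(BJ)/def2-TZVP by 0.4 kcal/mol: within the allowance; without the median added the miss is 2.2 kcal/mol; this step is itself among the 173 steps counted.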